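The case under discussion is drawn as `C[C@@H:3]1[C:8](C(F)(F)F)=[CH:2][CH2:4][S:9]1(=O)=O>>C/[CH:3]=[C:8](/C(F)(F)F)[CH:2]=[CH2:4].O=[S:9]=O`, and the place to start is what stands on the reacting atoms. The reactant has a five-membered ring of one sulfur atom and four carbon atoms. S9 carries two oxo oxygens and is bonded to C3 and to C4. C3 bears a methyl group and one hydrogen, and it is the one stereocentre of the ring. C4 is a methylene carbon with no substituent. C8, the ring neighbour of C3, bears the trifluoromethyl group and has a double bond to C2, and C2 carries one hydrogen and is joined to C4. Of the two carbons attached to S9, then, only C3 is substituted, and the trifluoromethyl group stands one atom removed from sulfur, on the ring double bond.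

Across the arrow stand two species, the diene `[CH2:4]=[CH:2]/[C:8](=[CH:3]\C)C(F)(F)F` and sulfur dioxide `O=[S:9]=O`. Sulfur leaves the ring with both its oxygens, and the two sulfur-oxygen bonds are drawn double on both sides. C3-S9 breaks and C4-S9 breaks, so two bonds are lost at sulfur. C3-C8 rises to a double bond, C2-C4 rises to a double bond, and C8-C2 drops to a single bond. No hydrogen changes its place. The four ring carbons stay joined in the order C3, C8, C2, C4 and make up the chain of the diene, with the methyl group on the terminal carbon C3, the trifluoromethyl group on the inner carbon C8, and C4 as a methylene end. C3 is a stereocentre in the reactant and a doubly bonded carbon in the diene, which is drawn with the methyl group and the trifluoromethyl group on opposite sides of C3-C8. The drawing fixes which bonds change and leaves open how high the path between the two sides lies.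

Each number in a solvent rests on single points at the gas-phase geometries, in electronic energy at B3LYP-D3(BJ)/def2-SVP, and is set against the gas phase; the barrier is counted from the minimum at the reactant end of the path; up to 0.5 kcal/mol counts as about the same. For this extrusion the calculation gives a barrier of 23.8 kcal/mol in the gas phase. In acetonitrile the conductor-like model raises the barrier by 1.4 kcal/mol and SMD raises it by 1.3 kcal/mol. In toluene the conductor-like model raises the barrier by 0.8 kcal/mol and SMD raises it by 0.6 kcal/mol. Of the two solvents in the conductor-like model, acetonitrile gives the higher barrier, by 0.6 kcal/mol. The charges are IAO charges. The labelled atoms are the five ring atoms of the reactant as drawn, C3, C8, C2, C4 and S9: C3-S9 and C4-S9 break, C3-C8 and C2-C4 rise to double bonds, and C8-C2 drops to a single bond. At the transition state the labelled atoms bear 0.63 e less charge, signs aside, than at the reactant end of the path. In every 100 steps computed alike whose labelled atoms bear over 0.10 e less charge, signs aside, at the transition state, acetonitrile in the conductor-like model lowers the barrier in 31, raises it in 32 and leaves it about the same in 37: this step belongs to the 32 with the higher barrier; in SMD acetonitrile raises this step's barrier. On the same geometries the more reliable ωB97M-V/def2-TZVP gives this step a gas-phase barrier of 38.1 kcal/mol.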